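I start with the drawing: `O=C[C:1]([CH:2]=[CH2:8])=[CH2:3].CC(=O)OC[CH:9]=[O:5]>>CC(=O)OC[C@@H:9]1[CH2:3][C:1](C=O)=[CH:2][CH2:8][O:5]1`. C1 carries a formyl group. C3 is a methylene end on C1. C8 is a methylene end on C2. C9 is an aldehyde carbon, it carries the acetoxymethyl group, and O5 is its oxygen.

Two bonds must form: C3-C9 and C8-O5. That closes a ring of six atoms: C9, C3, C1, C2, C8 and O5. C1-C2 rises to a double bond. C3-C1 drops to a single bond. C2-C8 drops to a single bond. C9-O5 drops to a single bond.

As drawn, from left to right, this step is a hetero-Diels-Alder reaction of a diene with a heterodienophile.

What height should I look for? The forecaster reasoned that the formyl group on C1 would lower the electron density of the diene. It judged the aldehyde partner to be electron-poor as well. Its oxygen end should be a weak nucleophile. The polarised, strong pi bond of that aldehyde should be costly to break. Without acid, the barrier should stand above that of a matched all-carbon case.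

And the energy of the product? The forecaster reasoned that two pi bonds would be traded for two sigma bonds. It judged the carbon-oxygen bond to be a weaker trade than in carbon-only cases. The conjugation of the formyl group should remain. The step should run downhill.

Now I need numbers. Energies are given in electronic energy at ωB97M-V/def2-TZVP//B3LYP-D3(BJ)/def2-SVP in the gas phase and a barrier is counted from the separated molecules, unless something else is named. For this step the calculation gives a 21.7 kcal/mol barrier in electronic energy above the separated molecules at ωB97M-V/def2-TZVP//B3LYP-D3(BJ)/def2-SVP in the gas phase. The blind forecast of 29.0 kcal/mol for the barrier in electronic energy above the separated molecules at ωB97M-V/def2-TZVP//B3LYP-D3(BJ)/def2-SVP in the gas phase proved 7.3 kcal/mol too high.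

Where else can I start the count? The two partners also form a complex. From there I get a 25.9 kcal/mol barrier in electronic energy above the complex of the two partners at ωB97M-V/def2-TZVP//B3LYP-D3(BJ)/def2-SVP in the gas phase.

How far apart do the two zeros lie? Counted from the complex of the two partners the barrier in electronic energy at B3LYP-D3(BJ)/def2-SVP in the gas phase is 6.4 kcal/mol higher than counted from the separated molecules. Keep basis-set superposition in mind: with a double-zeta basis, partners that sit close use each other's basis functions, so the complex and the saddle point both come out a few kcal/mol too low relative to the separated molecules.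

Now I keep the geometries and change the method. The barrier in electronic energy above the separated molecules in the gas phase, always with the saddle point and the minima on both sides as optimised at B3LYP-D3(BJ)/def2-SVP, comes to 15.0 kcal/mol at B3LYP-D3(BJ)/def2-SVP, 19.2 kcal/mol at B3LYP-D3(BJ)/def2-TZVP, 16.5 kcal/mol at PBE0-D3(BJ)/def2-TZVP, 21.2 kcal/mol at ωB97X-D/6-311+G(d,p) and 21.7 kcal/mol at ωB97M-V/def2-TZVP. I take the shifts one at a time. First on my list, from B3LYP-D3(BJ)/def2-SVP to B3LYP-D3(BJ)/def2-TZVP//B3LYP-D3(BJ)/def2-SVP the barrier, counted from the separated molecules, rises by 4.2 kcal/mol; both barriers are in electronic energy in the gas phase. Next on my list, from B3LYP-D3(BJ)/def2-SVP to PBE0-D3(BJ)/def2-TZVP//B3LYP-D3(BJ)/def2-SVP the barrier, counted from the separated molecules, rises by 1.5 kcal/mol; both barriers are in electronic energy in the gas phase. Third on my list, from B3LYP-D3(BJ)/def2-SVP to ωB97X-D/6-311+G(d,p)//B3LYP-D3(BJ)/def2-SVP the barrier, counted from the separated molecules, rises by 6.2 kcal/mol; both barriers are in electronic energy in the gas phase.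

Where does the step lead? The geometry's own method gives a -25.6 kcal/mol reaction energy in electronic energy between the minima at the two ends of the path at B3LYP-D3(BJ)/def2-SVP in the gas phase. The path ends at a -26.5 kcal/mol reaction energy in electronic energy between the minima at the two ends of the path at ωB97M-V/def2-TZVP//B3LYP-D3(BJ)/def2-SVP in the gas phase. The separate molecules give a -32.8 kcal/mol reaction energy in electronic energy between the separate, relaxed molecules of the two sides at ωB97M-V/def2-TZVP//B3LYP-D3(BJ)/def2-SVP in the gas phase. The blind forecast of -19.0 kcal/mol for the reaction energy in electronic energy between the separate, relaxed molecules of the two sides at ωB97M-V/def2-TZVP//B3LYP-D3(BJ)/def2-SVP in the gas phase proved 13.8 kcal/mol too high.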